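Look first at the ring of five reacting atoms at the saddle point, the ring in which the bonds change, and find its atoms in the reaction as drawn: `Clc1ccc([N:6]=[N+:1]=[N-:4])cc1.C/[CH:8]=[CH:5]\C=O>>C[C@@H:8]1[N:4]=[N:1][N:6](c2ccc(Cl)cc2)[C@@H:5]1C=O`. What do you see on the left? You see three nitrogens in a chain, N6, N1 and N4, with N6 carrying the benzene ring and its chlorine. Beside them stands a carbon-carbon double bond, C5-C8, with the aldehyde group on C5 and the methyl group on C8. As drawn, from left to right, this step is a 1,3-dipolar cycloaddition of an azide to an alkene. Which bonds have to change? Two bonds form, N6-C5 and N4-C8. In the same step C5-C8 drops to a single bond, and N6-N1 drops to a single bond as well. The saddle point is s-trans: the oxygen of the carbonyl group on C5 lies on the side of its bond to C5 away from the double bond C5-C8.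

Where does that geometry come from? The saddle point and the minima on both sides were optimised at B3LYP-D3(BJ)/def2-SVP, and every other level you meet today is a single point on those same geometries. You now have three open questions. How high is the barrier at each level? What is the reaction energy at each? And how far does each barrier lie from the one at the geometry's own level?

Unless something else is named, barriers are counted from the separated molecules and given in electronic energy, in the gas phase, at B3LYP-D3(BJ)/def2-SVP. Your starting point is a barrier of 13.1 kcal/mol in electronic energy above the separated molecules at B3LYP-D3(BJ)/def2-SVP in the gas phase. Beside it stands a reaction energy that comes to -23.7 kcal/mol in electronic energy between the separate, relaxed molecules of the two sides at B3LYP-D3(BJ)/def2-SVP in the gas phase.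

Now take the levels one at a time. What does the dispersion term do here? To find out, leave that term out and keep the basis set. There you meet a barrier of 21.0 kcal/mol in electronic energy above the separated molecules at B3LYP/def2-SVP//B3LYP-D3(BJ)/def2-SVP in the gas phase. Its partner is a reaction energy that comes to -16.0 kcal/mol in electronic energy between the separate, relaxed molecules of the two sides at B3LYP/def2-SVP//B3LYP-D3(BJ)/def2-SVP in the gas phase. At B3LYP-D3(BJ)/def2-SVP, in electronic energy, the D3(BJ) dispersion term lowers the barrier, counted from the separated molecules, by 7.9 kcal/mol.

What about another basis set? Put the dispersion term back and swap the basis set alone. You now meet a barrier of 11.1 kcal/mol in electronic energy above the separated molecules at B3LYP-D3(BJ)/6-31G(d)//B3LYP-D3(BJ)/def2-SVP in the gas phase. With it comes a reaction energy that comes to -25.5 kcal/mol in electronic energy between the separate, relaxed molecules of the two sides at B3LYP-D3(BJ)/6-31G(d)//B3LYP-D3(BJ)/def2-SVP in the gas phase. From B3LYP-D3(BJ)/def2-SVP to B3LYP-D3(BJ)/6-31G(d)//B3LYP-D3(BJ)/def2-SVP the barrier, counted from the separated molecules, falls by 2.0 kcal/mol; both barriers are in electronic energy in the gas phase.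

And another functional? Hold that basis set and swap the functional. This time you have a barrier of 15.9 kcal/mol in electronic energy above the separated molecules at M06-2X/6-31G(d)//B3LYP-D3(BJ)/def2-SVP in the gas phase. Next to it you find a reaction energy that comes to -32.0 kcal/mol in electronic energy between the separate, relaxed molecules of the two sides at M06-2X/6-31G(d)//B3LYP-D3(BJ)/def2-SVP in the gas phase. From B3LYP-D3(BJ)/def2-SVP to M06-2X/6-31G(d)//B3LYP-D3(BJ)/def2-SVP the barrier, counted from the separated molecules, rises by 2.8 kcal/mol; both barriers are in electronic energy in the gas phase.

The last two levels share a basis set of their own and differ in functional. What does the first of them bring? It brings a barrier of 14.9 kcal/mol in electronic energy above the separated molecules at PBE0-D3(BJ)/def2-TZVP//B3LYP-D3(BJ)/def2-SVP in the gas phase. Beside that stands a reaction energy that comes to -27.8 kcal/mol in electronic energy between the separate, relaxed molecules of the two sides at PBE0-D3(BJ)/def2-TZVP//B3LYP-D3(BJ)/def2-SVP in the gas phase. From B3LYP-D3(BJ)/def2-SVP to PBE0-D3(BJ)/def2-TZVP//B3LYP-D3(BJ)/def2-SVP the barrier, counted from the separated molecules, rises by 1.8 kcal/mol; both barriers are in electronic energy in the gas phase. And the second? Here you have a barrier of 20.5 kcal/mol in electronic energy above the separated molecules at ωB97X-D/def2-TZVP//B3LYP-D3(BJ)/def2-SVP in the gas phase. Its partner is a reaction energy that comes to -25.9 kcal/mol in electronic energy between the separate, relaxed molecules of the two sides at ωB97X-D/def2-TZVP//B3LYP-D3(BJ)/def2-SVP in the gas phase. From B3LYP-D3(BJ)/def2-SVP to ωB97X-D/def2-TZVP//B3LYP-D3(BJ)/def2-SVP the barrier, counted from the separated molecules, rises by 7.4 kcal/mol; both barriers are in electronic energy in the gas phase.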